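`COC[N:6]=[N+:1]=[N-:9].N#C[C:5]#[C:8]C#N`

A methoxymethyl group sits on N6 of the azide `COC[N:6]=[N+:1]=[N-:9]`, and N9 at the other end of the azide carries no group. In `N#C[C:5]#[C:8]C#N` a cyano group sits on each alkyne carbon, C5 and C8. The whole change as drawn is `COC[N:6]=[N+:1]=[N-:9].N#C[C:5]#[C:8]C#N>>COC[n:6]1[n:1][n:9][c:8](C#N)[c:5]1C#N`. N6-C5 and N9-C8 are the two new bonds. The drawn product is a five-membered ring that keeps both cyano groups.

As drawn, from left to right, this step is a 1,3-dipolar cycloaddition of an azide to an alkyne.

How hard should this be? The forecaster reasoned that the two cyano groups left the alkyne exceptionally electron-poor. It thought the azide a reasonably electron-rich partner. That pairing should bring the barrier down against an unactivated alkyne. For the energy of the whole step, the forecaster reasoned that two pi bonds would give way to two new sigma bonds. It expected the step to run downhill and the new ring to add a further gain.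

Now for the numbers: energies are given in electronic energy at ωB97M-V/def2-TZVP//B3LYP-D3(BJ)/def2-SVP in the gas phase and a barrier is counted from the separated molecules, unless something else is named. The calculation gives a 14.0 kcal/mol barrier in electronic energy above the separated molecules at ωB97M-V/def2-TZVP//B3LYP-D3(BJ)/def2-SVP in the gas phase. The blind forecast of 11.0 kcal/mol for the barrier in electronic energy above the separated molecules at ωB97M-V/def2-TZVP//B3LYP-D3(BJ)/def2-SVP in the gas phase turned out 3.0 kcal/mol too low.

A chemist planning a reaction will want to know which kind of energy that figure is. Zero-point energy comes first, and the saddle point stands at a 14.6 kcal/mol barrier in electronic energy with zero-point energy above the separated molecules at ωB97M-V/def2-TZVP//B3LYP-D3(BJ)/def2-SVP in the gas phase. Enthalpy is next, with a 14.1 kcal/mol barrier in enthalpy above the separated molecules at ωB97M-V/def2-TZVP//B3LYP-D3(BJ)/def2-SVP in the gas phase. Free energy then brings a 25.5 kcal/mol barrier in free energy (harmonic, 1 atm) above the separated molecules at ωB97M-V/def2-TZVP//B3LYP-D3(BJ)/def2-SVP in the gas phase.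

The treatment of low modes after Grimme gives each vibration an entropy between that of a harmonic oscillator and that of a free rotor, closer to the rotor the softer the vibration, while zero-point energy and enthalpy stay harmonic. With that treatment the figure is a 26.0 kcal/mol barrier in free energy (low modes after Grimme, 1 atm) above the separated molecules at ωB97M-V/def2-TZVP//B3LYP-D3(BJ)/def2-SVP in the gas phase. A change of standard state leads to a 23.6 kcal/mol barrier in free energy (harmonic, 1 M) above the separated molecules at ωB97M-V/def2-TZVP//B3LYP-D3(BJ)/def2-SVP in the gas phase and, for the low modes after Grimme, to a 24.1 kcal/mol barrier in free energy (low modes after Grimme, 1 M) above the separated molecules at ωB97M-V/def2-TZVP//B3LYP-D3(BJ)/def2-SVP in the gas phase.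

The two molecules can also meet as a complex, and that gives the count a second starting point. In free energy the climb from there is a 20.3 kcal/mol barrier in free energy (harmonic, 1 atm) above the complex of the two partners at ωB97M-V/def2-TZVP//B3LYP-D3(BJ)/def2-SVP in the gas phase. Back in bare electronic energy, the same start gives a 17.8 kcal/mol barrier in electronic energy above the complex of the two partners at ωB97M-V/def2-TZVP//B3LYP-D3(BJ)/def2-SVP in the gas phase. Counted from the complex of the two partners the barrier in electronic energy at B3LYP-D3(BJ)/def2-SVP in the gas phase is 5.7 kcal/mol higher than counted from the separated molecules. Keep basis-set superposition in mind: with a double-zeta basis, partners that sit close use each other's basis functions, so the complex and the saddle point both come out a few kcal/mol too low relative to the separated molecules.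

Where does the step lead? The path ends with a -69.6 kcal/mol reaction energy in electronic energy between the minima at the two ends of the path at ωB97M-V/def2-TZVP//B3LYP-D3(BJ)/def2-SVP in the gas phase. The geometry level shows a -62.4 kcal/mol reaction energy in electronic energy between the minima at the two ends of the path at B3LYP-D3(BJ)/def2-SVP in the gas phase. The separated molecules show a -74.2 kcal/mol reaction energy in electronic energy between the separate, relaxed molecules of the two sides at ωB97M-V/def2-TZVP//B3LYP-D3(BJ)/def2-SVP in the gas phase. The blind forecast of -72.0 kcal/mol for the reaction energy in electronic energy between the separate, relaxed molecules of the two sides at ωB97M-V/def2-TZVP//B3LYP-D3(BJ)/def2-SVP in the gas phase turned out 2.2 kcal/mol too high.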